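`O=C(C(F)(F)F)[C:9]1=[CH:7][C@H:11]2[CH:5]=[CH:2][C@@H:4]1[CH2:6][CH2:10]2`

Which bonds have to be made and broken, and what becomes of C11-C10 and C4-C6? Read the labels in this reaction: `O=C(C(F)(F)F)[C:9]1=[CH:7][C@H:11]2[CH:5]=[CH:2][C@@H:4]1[CH2:6][CH2:10]2>>O=C(C(F)(F)F)[c:9]1[cH:7][cH:11][cH:5][cH:2][cH:4]1.[CH2:6]=[CH2:10]`. The step drawn here, read from left to right, is a retro-Diels-Alder loss of an alkene from a bicyclooctadiene to an arene.

Take the reactant in your hands. You have two bridgehead carbons, C4 and C11, each bearing one hydrogen, and three two-carbon bridges running between them. One bridge is the saturated C6-C10 unit, two methylene groups. The second is the C2-C5 double bond, with a hydrogen on each carbon. The third is the C7-C9 double bond, and it carries the one substituent: C7 bears a hydrogen, and C9 bears a trifluoroacetyl group, a ketone carbonyl whose carbon also holds the trifluoromethyl group.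

What has to go? Two bonds break, C11-C10 and C4-C6, and these are the two bonds that tie the saturated bridge to the bridgeheads. Nothing in this step joins two atoms that are unbonded in the reactant: every other change is a change of order between atoms already bonded. C6-C10 rises to a double bond, and that pair of carbons leaves as ethene. And the other six carbons? C9, C7, C11, C5, C2 and C4 already make up a six-membered ring in the reactant. C11-C7, C11-C5, C9-C4 and C4-C2, drawn single there, gain double-bond character, while C7-C9 and C2-C5, drawn double, give up theirs. What is new in the other product is the benzene ring, with the trifluoroacetyl group on C9 as its one substituent. None of the bonds of that group stands among those that change.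

Barriers from the reactant at its lowest located minimum, in electronic energy, in the gas phase, on geometries optimised at B3LYP-D3(BJ)/def2-SVP. -2.6 kcal/mol: by so much this step's barrier moves from B3LYP-D3(BJ)/def2-SVP, 29.0 kcal/mol, to B3LYP-D3(BJ)/def2-TZVP, 26.4 kcal/mol. In its class, 78 steps computed alike, the same change comes to -2.5 kcal/mol in the median and to between -2.8 kcal/mol and -2.1 kcal/mol in eight of ten: this step lies inside that span. For a next step of this class computed alike: add the class's median to the barrier at B3LYP-D3(BJ)/def2-SVP and allow for 0.4 kcal/mol: so near the sum came to the barrier at B3LYP-D3(BJ)/def2-TZVP in eight of ten or more of these steps. This step's own sum, 26.5 kcal/mol, misses its barrier at B3LYP-D3(BJ)/def2-TZVP by 0.1 kcal/mol: within the allowance. This step's barrier is better taken from ωB97M-V/def2-TZVP, which on the same geometries gives 35.4 kcal/mol.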